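A: On both sides of this step the furan ring, the pyridine ring, the amide that carries it, the benzene ring and the phosphine on gold remain in place. Here it is: `[Au+:4]<-1(<-[P:2](C(C)(C)C)(C(C)(C)C)C)<-[C:6](C)#[C:5]1c1cc(-c2ccoc2)cc(c1[NH2:3])NC(=[O:1])c1cnccc1>>[Au:4]([C:5]1c2c([NH2+:3][C:6]=1C)c(NC(=[O:1])c1cnccc1)cc(c2)-c1ccoc1)<-[P:2](C(C)(C)C)(C(C)(C)C)C`

B: Behind both energies and geometries stands OrbMol v2, which is a neural network potential.

A: What kind of change is this?

B: The step is the closure of a five-membered ring by a neighbouring heteroatom on a gold-bound alkyne.

A: What sits on the metal?

B: At the start Au4 bears di-tert-butylmethylphosphine. The alkyne C5-C6 also sits on Au4, side-on, with the benzene ring on C5 and a methyl group on C6.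

A: And the rest of the benzene ring?

B: N3 is an amino group carrying H3, on the ring carbon next to the one that bears the alkyne. The ring carbon on its other side bears the amide nitrogen, and the carbonyl of that amide holds O1. The furan ring is attached to the benzene ring through a furan carbon, opposite N3.

A: Which atoms move, then?

B: By the drawing, C6-N3 forms, and Au4-C6 breaks. In the end drawing Au4 sits on C5 alone, C6 keeps its methyl group, and the new ring holds N3, C6, C5 and the benzene carbons between them. N3 there bears H3 and another hydrogen. The system is a singly charged cation, treated without a counterion.

A: How far has N3 come at the saddle, and how far has gold let go of C6?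

B: At the top of the barrier C6-N3 is 2.39 Å, in the final form 1.50 Å. Au4-C6 goes from 2.32 Å through 2.70 Å at the top of the barrier to 3.07 Å.

A: What happens along Au4-C5 and C5-C6?

B: Au4-C5 moves from 2.30 Å through 2.11 Å at the top of the barrier to 2.06 Å. C5-C6 comes to 1.25 Å at the top of the barrier, against 1.22 Å in the starting form and 1.34 Å in the final form.

A: And the angles around gold and C5?

B: At the top of the barrier the angle Au4-C5-C6 comes to 103°; it is 76° in the starting form and 128° in the final form. The angle P2-Au4-C5 is 172° at the top of the barrier and 178° in the final form.

A: Does H3 stay in reach of O1 throughout?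

B: In the starting form the distance H3···O1 is 2.0 Å, at the top of the barrier 1.9 Å, in the final form 1.8 Å.

A: Then the energies.

B: OrbMol v2 imitates ωB97M-V/def2-TZVPD; a small network trained at this level on similar steps corrected the electronic energies. Zero-point energy is left out of the electronic energies. Counting starts at the starting minimum, in gas-phase electronic energy. The path passes through a saddle point 15.9 kcal/mol above the start. A single starting conformer stands behind the barrier. The end lies 11.2 kcal/mol below the start. The profile also holds a return barrier of 27.1 kcal/mol.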